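The chloro member: `C/[CH:2]=[CH:5]\Cl.N#Cc1cccc([C:3](=[O:8])[O:6][OH:4])c1>>C[C@H:2]1[C@@H:5](Cl)[O:4]1.N#Cc1cccc([C:3]([OH:8])=[O:6])c1`

The trifluoromethoxy member: `C/[CH:2]=[CH:5]\OC(F)(F)F.N#Cc1cccc([C:3](=[O:8])[O:6][OH:4])c1>>C[C@@H:2]1[C@H:5](OC(F)(F)F)[O:4]1.N#Cc1cccc([C:3]([OH:8])=[O:6])c1`

As drawn, from left to right, either reaction is an epoxidation of an alkene by a peracid (the Prilezhaev reaction).

Both reactions use one oxidant, the peracid `N#Cc1cccc([C:3](=[O:8])[O:6][OH:4])c1`: a benzene ring with a cyano group on one carbon and the peracid group on the carbon meta to it. In that group, the carbonyl carbon C3 is double-bonded to O8 and single-bonded to O6, O6 is bonded to O4, and O4 carries H4. Both alkenes have a methyl group on C2, and C2 is double-bonded to C5.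

The bond changes are shared as well. The oxygen O4 is handed over to the alkene: C2-O4 and C5-O4 form, and O4-O6 breaks. H4 passes from O4 to O8, so O4-H4 breaks and H4-O8 forms. C2-C5 drops to a single bond. On the acid side, C3-O8 drops to a single bond and O6-C3 rises to a double bond.

The one group that is changed sits on C5, an atom that gains a bond to O4. The chloro member has a chlorine atom there; the trifluoromethoxy member has a trifluoromethoxy group, joined to C5 through its own oxygen.

Each reaction gives an epoxide, a three-membered ring of two carbons and one oxygen: `C[C@@H:2]1[O:4][C@@H:5]1Cl` for the chloro member and `C[C@H:2]1[O:4][C@H:5]1OC(F)(F)F` for the trifluoromethoxy member. The ring is made of C2, C5 and O4, with the methyl group on C2 and the changed group on C5. The second product in both is the carboxylic acid `N#Cc1cccc(C(=O)O)c1`.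

Every barrier below is an electronic energy in the gas phase; the two barriers have the same kind of zero: the separated molecules; no structure is optimised anew for either level: the geometries are those of B3LYP-D3(BJ)/def2-SVP; two barriers that lie 1.0 kcal/mol or less apart count as too close to call. At B3LYP-D3(BJ)/def2-SVP, the chloro member has a barrier of 11.8 kcal/mol and the trifluoromethoxy member one of 10.2 kcal/mol: the trifluoromethoxy member has the lower barrier, by 1.6 kcal/mol. At B3LYP-D3(BJ)/def2-TZVP the barrier is 13.5 kcal/mol for the chloro member and 12.7 kcal/mol for the trifluoromethoxy member: the two lie 0.8 kcal/mol apart, too close to call. The chloro member's barrier moves by +1.7 kcal/mol from B3LYP-D3(BJ)/def2-SVP to B3LYP-D3(BJ)/def2-TZVP, the trifluoromethoxy member's by +2.5 kcal/mol: the gap (the trifluoromethoxy member's barrier less the chloro member's) goes from -1.6 kcal/mol to -0.8 kcal/mol and so moves by 0.8 kcal/mol. Across 734 counted pairs of 482 reactions in this class, the sizes of the moves have these medians: 1.8 kcal/mol for a barrier, 0.5 kcal/mol for a gap; for eight of ten gaps the move is 1.1 kcal/mol or less; taken over the 534 pairs whose gap is called at B3LYP-D3(BJ)/def2-SVP: the same order at B3LYP-D3(BJ)/def2-TZVP in 484, the other order in 1, too close to call in 49; this pair is among those counted. Turning to a further pair of the class, what the gap is at B3LYP-D3(BJ)/def2-SVP serves as the estimate at B3LYP-D3(BJ)/def2-TZVP, and eight of ten stay within 1.1 kcal/mol of that; a single barrier is another matter: its median move, 1.8 kcal/mol, is at least twice the gap's, 0.5 kcal/mol; these numbers leave aside how near either level comes to the truth. Here the gap moves by 0.8 kcal/mol, which is within the allowance of 1.1 kcal/mol; the pair's order, called at B3LYP-D3(BJ)/def2-SVP, comes too close to call at B3LYP-D3(BJ)/def2-TZVP.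

How often such an estimate holds was counted on some computed cases of the class; for further cases it may hold less often.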